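The bonds that have to be made and broken are read from the labelled reaction: `N#Cc1ccc([C:2]2=[CH:6][CH2:4][CH:1]=[CH:5][CH2:3]2)cc1>>N#Cc1ccc(-[c:2]2[cH:6][cH:4][cH:1][cH:5][cH:3]2)cc1.[H][H]`. The step drawn here, read from left to right, is a loss of dihydrogen from a cyclohexa-1,4-diene to an arene. One new bond forms, H4-H3, and two bonds break, H4-C4 and C3-H3. The reactant is a six-membered carbocycle joined through C2 to a benzene ring that carries a cyano group at the para position. That benzene ring and its cyano group hold none of the named atoms. In the six-membered ring the atoms run C2, C6, C4, C1, C5, C3 and back to C2. Two double bonds are drawn in it, C6-C2 and C5-C1, and they are separated by the two methylene carbons C3 and C4. C4 lies between C6 and C1, and C3 lies between C5 and C2. Each methylene carbon bears two hydrogens, of which one leaves: H4 on C4, H3 on C3. C3 and C4 stand opposite each other in the ring, with two ring atoms on either path between them, and the two departing hydrogens start on separate carbons. C2 bears the aryl group and no hydrogen, while C6, C1 and C5 each bear one hydrogen. The product `N#Cc1ccc(-[c:2]2[cH:6][cH:4][cH:1][cH:5][cH:3]2)cc1` has a new benzene ring in place of the diene ring, linked through C2 to the cyano-bearing ring, and C3 and C4 now each bear one hydrogen. In that new ring C4-C6, C4-C1, C2-C3 and C3-C5, drawn single in the reactant, gain double-bond character, while C6-C2 and C5-C1, drawn double in the reactant, give up double-bond character. The other product is dihydrogen, `[H][H]`, made of H3 and H4. The geometries come from B3LYP-D3(BJ)/def2-SVP; the barriers, electronic energies in the gas phase, count from the reactant at its lowest located minimum. This step's barrier reads 50.2 kcal/mol at M06-2X/def2-TZVP and 49.4 kcal/mol at ωB97M-V/def2-TZVP, a move by -0.8 kcal/mol. The 73 steps of its class computed alike show -0.7 kcal/mol in the median for that change, eight of ten between -0.9 kcal/mol and -0.4 kcal/mol: this step lies inside that span. For a next step of this class computed alike: add the class's median to the barrier at M06-2X/def2-TZVP and allow for 0.3 kcal/mol: so near the sum came to the barrier at ωB97M-V/def2-TZVP in eight of ten or more of these steps. This step's own sum, 49.5 kcal/mol, misses its barrier at ωB97M-V/def2-TZVP by 0.1 kcal/mol: within the allowance.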